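`CC(=O)/[CH:9]=[N+:2](\C)[CH2-:3].C[CH:6]=[CH2:8]>>CC(=O)[C@H:9]1[N:2](C)[CH2:3][C@H:6](C)[CH2:8]1`

`CC(=O)/[CH:9]=[N+:2](\C)[CH2-:3].CO[CH:6]=[CH2:8]>>CO[C@H:6]1[CH2:3][N:2](C)[C@H:9](C(C)=O)[CH2:8]1`

The two reactions drawn here belong to one class: read from left to right, each is a 1,3-dipolar cycloaddition of an azomethine ylide to an alkene.

Same dipole in the methyl member and the methoxy member: the azomethine ylide is drawn with a positive N2 and a negative C3, and C3 is a methylene end. N2 carries a methyl group and a double bond to C9, and C9 carries an acetyl group. Same alkene skeleton too: C8 is a terminal methylene, double-bonded to C6. In both members, two bonds form: C9-C8 and C3-C6. No bond breaks outright. C8-C6 drops to a single bond, and the carbon-nitrogen double bond of the ylide ends up single in the product. The one change is the group on C6. The methyl member has a methyl group there, and its alkene is propene. The methoxy member has a methoxy group there, bound through oxygen, and its alkene is methyl vinyl ether. The varied group sits directly on a reacting atom: C6 gains a bond to C3. Each product is a neutral pyrrolidine, a five-membered ring of N2, C3, C6, C8 and C9. It keeps the methyl group on N2 and the acetyl group on C9, and C6 holds the varied group. C3 and C8 end up as ring methylenes.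

Each structure is the one optimised at B3LYP-D3(BJ)/def2-SVP, whatever the level of its energy; a barrier means, for both members, the height above the separated molecules; every barrier below is an electronic energy in the gas phase; which barrier is the lower is said only for gaps over 1.0 kcal/mol.

The methyl member's barrier stands at 5.3 kcal/mol and the methoxy member's at 9.2 kcal/mol at M06-2X/def2-TZVP, a gap of 3.9 kcal/mol with the methyl member as the lower.

At ωB97M-V/def2-TZVP the barrier is 5.0 kcal/mol for the methyl member and 8.7 kcal/mol for the methoxy member: the two lie 3.7 kcal/mol apart, and the methyl member has the lower barrier.

The methyl member's barrier moves by -0.3 kcal/mol from M06-2X/def2-TZVP to ωB97M-V/def2-TZVP, the methoxy member's by -0.5 kcal/mol; with its sign, as the methoxy member's barrier less the methyl member's, the gap reads +3.9 kcal/mol and then +3.7 kcal/mol: a move of 0.2 kcal/mol.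

Across 93 counted pairs of 110 reactions in this class, by size, the median move is 0.2 kcal/mol for a barrier and 0.2 kcal/mol for a gap, and eight gaps of ten move by 0.4 kcal/mol or less; the order that is called at M06-2X/def2-TZVP, in 60 pairs, stands at ωB97M-V/def2-TZVP in 56, is turned round in none and is too close to call in 4; this pair is among those counted.

When a further pair of the class is taken up, the gap at ωB97M-V/def2-TZVP is estimated as the gap at M06-2X/def2-TZVP, plus or minus 0.4 kcal/mol in eight cases of ten; a single barrier moves no further here than a gap: 0.2 kcal/mol in the median against 0.2 kcal/mol; what is counted is how the change of level carries through a pair, not the error of either level.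

With 0.2 kcal/mol, the move of this pair's gap lies within the 0.4 kcal/mol that eight of ten keep; the methyl member has the lower barrier at M06-2X/def2-TZVP and at ωB97M-V/def2-TZVP alike: the order holds.

How often such an estimate holds was counted on some computed cases of the class; for further cases it may hold less often.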